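Two bonds have to be made in `c1ccc([C:1]#[N+:6][S-:5])cc1.CC(C)[C:2]#[C:9]C>>CC(C)[c:2]1[s:5][n:6][c:1](-c2ccccc2)[c:9]1C`: C1-C9 and S5-C2. The step drawn here, read from left to right, is a 1,3-dipolar cycloaddition of a nitrile sulfide to an alkyne. Nothing in the drawing has to break outright. On the left, C1 carries the phenyl group and is joined by a triple bond to N6, which bears the formal plus charge, and S5, bonded to N6, bears the formal minus charge. In the alkyne, C2 carries the isopropyl group and C9 carries the methyl group. C1-N6 and C9-C2 are both drawn as triple bonds on the left, and both stand inside the ring on the right. That right-hand side is a five-membered ring of sulfur, nitrogen and three carbons, and each of the three carbons carries one of the groups.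

For someone planning to make this ring, the questions are plain. How high is the barrier to joining these two molecules? How much energy comes out on the way to the ring? And how far does each number differ from one level of theory to another while the structures stay as they are?

The structures come from one optimisation: the saddle point and the minima on both sides were optimised at B3LYP-D3(BJ)/def2-SVP in gas phase, and each other level here is a single point on those structures. What follows is electronic energy at B3LYP-D3(BJ)/def2-SVP in the gas phase, with each barrier counted from the separated molecules, wherever nothing else is named. The calculation finds a barrier that comes to 10.2 kcal/mol in electronic energy above the separated molecules at B3LYP-D3(BJ)/def2-SVP in the gas phase. The whole step from the two molecules to the ring comes with a reaction energy of -75.6 kcal/mol in electronic energy between the separate, relaxed molecules of the two sides at B3LYP-D3(BJ)/def2-SVP in the gas phase.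

Now keep the basis set and take another functional. What does the saddle point cost with that one swap? On those geometries the calculation returns a barrier that comes to 10.0 kcal/mol in electronic energy above the separated molecules at PBE0-D3(BJ)/def2-SVP//B3LYP-D3(BJ)/def2-SVP in the gas phase. For the whole step it returns a reaction energy of -85.9 kcal/mol in electronic energy between the separate, relaxed molecules of the two sides at PBE0-D3(BJ)/def2-SVP//B3LYP-D3(BJ)/def2-SVP in the gas phase. In electronic energy in the gas phase, the change from B3LYP-D3(BJ)/def2-SVP to PBE0-D3(BJ)/def2-SVP//B3LYP-D3(BJ)/def2-SVP moves the barrier, counted from the separated molecules, by 0.2 kcal/mol: the two values count as about the same.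

Staying with that basis set, take a third functional. Here the saddle point stands at a barrier that comes to 13.9 kcal/mol in electronic energy above the separated molecules at ωB97X-D/def2-SVP//B3LYP-D3(BJ)/def2-SVP in the gas phase. The ring comes with a reaction energy of -82.4 kcal/mol in electronic energy between the separate, relaxed molecules of the two sides at ωB97X-D/def2-SVP//B3LYP-D3(BJ)/def2-SVP in the gas phase. In electronic energy in the gas phase, the change from B3LYP-D3(BJ)/def2-SVP to ωB97X-D/def2-SVP//B3LYP-D3(BJ)/def2-SVP raises the barrier, counted from the separated molecules, by 3.7 kcal/mol.

Last comes another functional and another basis set at once. What does the saddle point cost there? On the same geometries the calculation returns a barrier that comes to 14.1 kcal/mol in electronic energy above the separated molecules at ωB97M-V/def2-TZVP//B3LYP-D3(BJ)/def2-SVP in the gas phase. For the ring it returns a reaction energy of -82.6 kcal/mol in electronic energy between the separate, relaxed molecules of the two sides at ωB97M-V/def2-TZVP//B3LYP-D3(BJ)/def2-SVP in the gas phase. In electronic energy in the gas phase, the change from B3LYP-D3(BJ)/def2-SVP to ωB97M-V/def2-TZVP//B3LYP-D3(BJ)/def2-SVP raises the barrier, counted from the separated molecules, by 3.9 kcal/mol.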